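The ring in which the bonds change has five reacting atoms at the saddle point of `CC(C)(C)/[C:5](C)=[S+:3]/[O-:6].FC(F)(F)[C:2]#[C:9]C(F)(F)F>>CC(C)(C)[C@@:5]1(C)[S:3][O:6][C:9](C(F)(F)F)=[C:2]1C(F)(F)F`. Going round it, these atoms are C5, S3, O6, C9 and C2. As drawn, from left to right, this step is a 1,3-dipolar cycloaddition of a sulfine (a thiocarbonyl oxide) to an alkyne.

What has to change in that ring? C5 carries a methyl group and a tert-butyl group and is double-bonded to S3, which bears the formal positive charge. O6, bonded to S3, bears the formal negative charge. C2 and C9 are the two ends of the triple bond, and each carries a trifluoromethyl group. Two bonds form, C5-C2 and O6-C9. C5-S3 drops to a single bond, and C2-C9 drops to a double bond.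

At which level were the structures found? The saddle point and the minima on both sides were optimised at B3LYP-D3(BJ)/def2-SVP, and every other level here is a single point on those structures. Two questions are then open. How high is the barrier of this step at the level of the geometry, and what is its reaction energy? And what does each of the other levels give, and by how much does each barrier differ from the first one?

Take the level of the geometry to begin with. For this step, barriers are counted from the separated molecules; unless something else is named they are given in electronic energy, in the gas phase, at B3LYP-D3(BJ)/def2-SVP. The calculation puts the step at a barrier in electronic energy above the separated molecules at B3LYP-D3(BJ)/def2-SVP in the gas phase that comes to 4.4 kcal/mol. Between its two sides stands a reaction energy in electronic energy between the separate, relaxed molecules of the two sides at B3LYP-D3(BJ)/def2-SVP in the gas phase that comes to -66.0 kcal/mol.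

What comes from PBE0-D3(BJ)/def2-SVP, which keeps the basis set of the geometry's level? On those geometries the calculation yields a barrier in electronic energy above the separated molecules at PBE0-D3(BJ)/def2-SVP//B3LYP-D3(BJ)/def2-SVP in the gas phase that comes to 4.6 kcal/mol. Beside it stands a reaction energy in electronic energy between the separate, relaxed molecules of the two sides at PBE0-D3(BJ)/def2-SVP//B3LYP-D3(BJ)/def2-SVP in the gas phase that comes to -72.7 kcal/mol. Going from B3LYP-D3(BJ)/def2-SVP to PBE0-D3(BJ)/def2-SVP//B3LYP-D3(BJ)/def2-SVP, in electronic energy in the gas phase, moves the barrier, counted from the separated molecules, by 0.2 kcal/mol, which counts as about the same.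

Now another basis set enters: what does M06-2X/6-311+G(d,p) give? On the same geometries the step has a barrier in electronic energy above the separated molecules at M06-2X/6-311+G(d,p)//B3LYP-D3(BJ)/def2-SVP in the gas phase that comes to 8.6 kcal/mol. For the two sides there is a reaction energy in electronic energy between the separate, relaxed molecules of the two sides at M06-2X/6-311+G(d,p)//B3LYP-D3(BJ)/def2-SVP in the gas phase that comes to -65.1 kcal/mol. Going from B3LYP-D3(BJ)/def2-SVP to M06-2X/6-311+G(d,p)//B3LYP-D3(BJ)/def2-SVP, in electronic energy in the gas phase, raises the barrier, counted from the separated molecules, by 4.2 kcal/mol.

What does the last level on that basis set give? Here the step has a barrier in electronic energy above the separated molecules at ωB97X-D/6-311+G(d,p)//B3LYP-D3(BJ)/def2-SVP in the gas phase that comes to 12.0 kcal/mol. Its two sides are separated by a reaction energy in electronic energy between the separate, relaxed molecules of the two sides at ωB97X-D/6-311+G(d,p)//B3LYP-D3(BJ)/def2-SVP in the gas phase that comes to -60.4 kcal/mol. Going from B3LYP-D3(BJ)/def2-SVP to ωB97X-D/6-311+G(d,p)//B3LYP-D3(BJ)/def2-SVP, in electronic energy in the gas phase, raises the barrier, counted from the separated molecules, by 7.6 kcal/mol. Outside that comparison, ωB97M-V/def2-TZVP, which benchmarks usually find more accurate, gives this step a reaction energy of -54.1 kcal/mol on the same geometries. For steps of this kind ωB97M-V/def2-TZVP puts the barrier about 3 kcal/mol higher than ωB97X-D/6-311+G(d,p) does, which would make it about 15 kcal/mol for this step.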